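Take the step `C[C:8]1(C)[CH:7]=[C:3](c2ccccc2)[CH:9]=[CH:4][S:6]1>>C[C:8](C)=[CH:7]/[C:3](c1ccccc1)=[CH:9]\[CH:4]=[S:6]`: the one bond that has to break is S6-C8, and nothing new is joined between atoms that were apart. The other changes run along the chain that remains. S6-C4 rises to a double bond. C8-C7 rises to a double bond. C3-C9 rises to a double bond. C7-C3 drops to a single bond. C9-C4 drops to a single bond. The reactant holds a six-membered ring with one sulfur atom in it. C8 carries the two methyl groups and C3 carries the phenyl ring, and both groups stay where they are. The open chain ends in the thiocarbonyl group at C4.

As drawn, from left to right, this step is a six-electron ring opening of a 2H-thiopyran, in which the bond from sulfur to the saturated ring carbon breaks, to an open-chain thiocarbonyl compound with a cis middle double bond.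

How high is the saddle point between these two structures? How far does that height move from one kind of energy to the next? And where does the open chain end up?

For the height, the level here is ωB97M-V/def2-TZVP//B3LYP-D3(BJ)/def2-SVP in the gas phase and the kind of energy electronic energy, save where another is named; a barrier is measured from the reactant at its lowest located minimum. The step faces a barrier in electronic energy above the reactant at its lowest located minimum at ωB97M-V/def2-TZVP//B3LYP-D3(BJ)/def2-SVP in the gas phase that comes to 31.8 kcal/mol.

The same saddle point can be quoted in several other kinds of energy, each one a correct number for it. Zero-point energy comes next, and with it the step has a barrier in electronic energy with zero-point energy above the reactant at its lowest located minimum at ωB97M-V/def2-TZVP//B3LYP-D3(BJ)/def2-SVP in the gas phase that comes to 30.4 kcal/mol. The enthalpy gives a barrier in enthalpy above the reactant at its lowest located minimum at ωB97M-V/def2-TZVP//B3LYP-D3(BJ)/def2-SVP in the gas phase that comes to 30.5 kcal/mol. Free energy is the next kind, and there the step has a barrier in free energy (harmonic, 1 atm) above the reactant at its lowest located minimum at ωB97M-V/def2-TZVP//B3LYP-D3(BJ)/def2-SVP in the gas phase that comes to 30.1 kcal/mol.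

The treatment of low modes after Grimme gives each vibration an entropy between that of a harmonic oscillator and that of a free rotor, closer to the rotor the softer the vibration, and it leaves zero-point energy and enthalpy harmonic. With that treatment the step has a barrier in free energy (low modes after Grimme, 1 atm) above the reactant at its lowest located minimum at ωB97M-V/def2-TZVP//B3LYP-D3(BJ)/def2-SVP in the gas phase that comes to 30.1 kcal/mol.

The standard state is the last thing to change. The harmonic route then gives a barrier in free energy (harmonic, 1 M) above the reactant at its lowest located minimum at ωB97M-V/def2-TZVP//B3LYP-D3(BJ)/def2-SVP in the gas phase that comes to 30.1 kcal/mol. The route with Grimme's low modes gives a barrier in free energy (low modes after Grimme, 1 M) above the reactant at its lowest located minimum at ωB97M-V/def2-TZVP//B3LYP-D3(BJ)/def2-SVP in the gas phase that comes to 30.1 kcal/mol.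

That leaves the open chain itself. The opening carries a 24.3 kcal/mol reaction energy in electronic energy between the minima at the two ends of the path at ωB97M-V/def2-TZVP//B3LYP-D3(BJ)/def2-SVP in the gas phase. The calculation holds an 18.2 kcal/mol reaction energy in electronic energy between the minima at the two ends of the path at B3LYP-D3(BJ)/def2-SVP in the gas phase.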